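We begin with the drawn structures on the board: `c1ccccc1-c1n(C)c2ccccc2c1/[CH:3]=[CH:6]/C(N1CCc2cc(c(cc2C1)OC)OC)=O.[CH:2]1C[CH:8]=[CH:5][CH:7]=1>>c1c2c(CN(C([C@@H:6]3[C@@H:3](c4c(-c5ccccc5)n(c5c4cccc5)C)[C@H:2]4C[C@@H:8]3[CH:5]=[CH:7]4)=O)CC2)cc(c1OC)OC`. The substrate carries the C6-C3 double bond. C6 bears the amide carbonyl, and C3 bears the indole ring, which has a phenyl group and a methyl group on its nitrogen. The cyclopentadiene brings the double bonds C2-C7 and C5-C8, joined through C7-C5, and a methylene carbon closes its ring between C2 and C8. Comparing the two sides, we see that C3-C2 forms and C6-C8 forms. C6-C3 becomes a single bond, C2-C7 and C5-C8 each drop to a single bond, and C7-C5 rises to a double bond. The drawing shows a Diels-Alder reaction.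

Let us now hear the blind reasoning. The forecaster saw the structures, the bonds that change, the method and the questions, but no number. The forecaster judged the alkene to be poorly activated. The forecaster argued that a tertiary amide would be a weak acceptor because the nitrogen lone pair would compete with the alkene for the carbonyl group. It reasoned that the indole on C3 would push electron density into the alkene and would lower its electrophilicity. The forecaster expected part of the conjugation between indole and alkene to be lost at the saddle point. It thought a disubstituted alkene should add to the cost. The forecaster concluded that these factors should all push the barrier up.

For the geometry, the forecaster reasoned that the carbonyl group alone would make C3 the advanced site and would leave C6 behind. It thought the indole on C3 would work against that preference. The forecaster expected a nearly synchronous transition state. It expected C3-C2 and C6-C8 to be close in length, with C3-C2 slightly shorter because of the polarization by the carbonyl group.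

We now bring in the calculation. Both energies and geometries were obtained with a neural network potential named OrbMol v2. The potential was trained to match ωB97M-V with def2-TZVPD. A small network taught on like steps at the potential's target DFT level corrected both geometries and energies. Counting starts at the complex of the two partners, in gas-phase electronic energy.

What height do we write down for this step? On the board goes an activation barrier of 23.5 kcal/mol. The blind forecast of 24.0 kcal/mol for the barrier was 0.5 kcal/mol too high. On the other side of the balance we note a -16.1 kcal/mol reaction energy between the two end minima. The barrier is counted from one arrangement and conformer of the partners, and a lower one may exist.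

Now we look closely at the one picture of the saddle point. GFN2-xTB yielded both the charges and the Wiberg bond orders. In the alkene of the substrate we read a bond order of 1.41 for C6-C3 in the transition structure. Across the diene we read a bond order of 1.44 for C2-C7, a bond order of 1.40 for C7-C5 and a bond order of 1.48 for C5-C8.

The new bonds remain on the board. In the product we find a C3-C2 distance of 1.57 Å at the product end and C6-C8 measuring 1.57 Å at the product end of the path. In the saddle point picture we write a bond order of 0.37 for C3-C2 at the saddle point and a bond order of 0.29 for C6-C8. The optimised structure there has C3-C2 at 2.11 Å at the transition state. The forecast of 2.20 Å for C3-C2 came out 0.09 Å too long. The other forming bond shows C6-C8 measuring 2.27 Å in the transition structure. The forecast of 2.25 Å for C6-C8 turned out 0.02 Å too short. The carbonyl group on the alkene lies under the diene (endo), and the other approach is not told here.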